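Notes to self on the bromodiene and its four aldehyde partners. Start with what is drawn. The diene `[CH2:3]=[CH:1]/[CH:4]=[CH:8]/Br` is the same in every member: bromine sits on C8, at one terminus of the four-carbon chain, and the other terminus, C3, is a bare methylene end. The aldehyde is what changes. In `[O:6]=[CH:5]Cc1cc(F)cc(F)c1` the carbonyl carbon C5 bears a methylene group, and that methylene bears the 3,5-difluorophenyl ring. The other three partners are built on the same frame: `O=CCF`, `O=CCc1ccc(Br)cc1` and `O=CCc1c(F)c(F)c(F)c(F)c1F`.

So the varied group sits on no reacting atom. It hangs on the methylene next to C5, one bond out from the carbonyl carbon. As drawn, the members fall into two groups by the atom attached to that methylene. The fluoro member has a fluorine there. The other three have a ring carbon there, and they differ further out: the 4-bromophenyl ring has one bromine opposite the point of attachment, the 3,5-difluorophenyl ring has fluorines on two meta carbons, and the pentafluorophenyl ring has fluorine on all five free ring carbons.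

The whole reaction, for one member: `Br/[CH:8]=[CH:4]/[CH:1]=[CH2:3].Fc1cc(F)cc(C[CH:5]=[O:6])c1>>Fc1cc(F)cc(C[C@H:5]2[CH2:3][CH:1]=[CH:4][C@@H:8](Br)[O:6]2)c1`. Two bonds form, C3-C5 and C8-O6, and the reacting atoms make a ring of six atoms: C3, C1, C4, C8, O6 and C5. C5-O6 drops to a single bond, C3-C1 drops to a single bond and C4-C8 drops to a single bond, while C1-C4 rises to a double bond. The bromine stays on C8 in the product, and the side chain stays on C5.

Open questions. How high is the barrier in each member? Does the fluoro member stand apart from the three ring-bearing ones? Which other quantity shifts from member to member?

The level is ωB97M-V/def2-TZVP//B3LYP-D3(BJ)/def2-SVP in the gas phase, the energies are given in electronic energy and a barrier is counted from the separated molecules, unless something else is named. Begin with a pair that differs in the atom on the methylene: the barrier in electronic energy above the separated molecules at ωB97M-V/def2-TZVP//B3LYP-D3(BJ)/def2-SVP in the gas phase for the 3,5-difluorophenyl member, 22.1 kcal/mol, and that for the fluoro member, 21.8 kcal/mol, are about the same. For the remaining pair, the barrier in electronic energy above the separated molecules at ωB97M-V/def2-TZVP//B3LYP-D3(BJ)/def2-SVP in the gas phase for the 4-bromophenyl member, 22.2 kcal/mol, and that for the pentafluorophenyl member, 22.9 kcal/mol, are about the same. That leaves a range of 1.1 kcal/mol between the lowest and the highest value of the barrier in electronic energy above the separated molecules at ωB97M-V/def2-TZVP//B3LYP-D3(BJ)/def2-SVP in the gas phase in the series. Beside it stands a range of 0.5 kcal/mol between the lowest and the highest value of the barrier in electronic energy above the separated molecules at B3LYP-D3(BJ)/def2-SVP in the gas phase in the series.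

Now the reaction energy, one member at a time. Ring closure comes with a reaction energy of -32.5 kcal/mol in electronic energy between the separate, relaxed molecules of the two sides at ωB97M-V/def2-TZVP//B3LYP-D3(BJ)/def2-SVP in the gas phase for the 3,5-difluorophenyl member. The next entry in my notes is a reaction energy of -33.4 kcal/mol in electronic energy between the separate, relaxed molecules of the two sides at ωB97M-V/def2-TZVP//B3LYP-D3(BJ)/def2-SVP in the gas phase for the fluoro member. Then comes a reaction energy of -32.3 kcal/mol in electronic energy between the separate, relaxed molecules of the two sides at ωB97M-V/def2-TZVP//B3LYP-D3(BJ)/def2-SVP in the gas phase for the 4-bromophenyl member. Alongside these stands a reaction energy of -31.8 kcal/mol in electronic energy between the separate, relaxed molecules of the two sides at ωB97M-V/def2-TZVP//B3LYP-D3(BJ)/def2-SVP in the gas phase for the pentafluorophenyl member.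

On to the saddle points themselves. By bond order is meant the Wiberg bond order in the IAO basis, by charge the IAO charge, at B3LYP-D3(BJ)/def2-SVP. Where on the path do they sit? The transition state is early in all four members. Which of the two new bonds has come further? At the transition state of the 3,5-difluorophenyl member, C8-O6 is less advanced than C3-C5, and at the transition state of the fluoro member, C8-O6 is less advanced than C3-C5. Likewise, at the transition state of the 4-bromophenyl member, C3-C5 is further along than C8-O6, and at the transition state of the pentafluorophenyl member, C8-O6 is less advanced than C3-C5.

How long is the carbon-oxygen contact in each member? In rising order of the length of C8-O6 at the transition state: the fluoro member, 2.12 Å, and the pentafluorophenyl member, 2.12 Å, about the same; the 3,5-difluorophenyl member, 2.16 Å, and the 4-bromophenyl member, 2.16 Å, about the same. And the new carbon-carbon bond? The optimised structures have C3-C5 at 1.92 Å at the transition state of the 3,5-difluorophenyl member and C3-C5 at 1.96 Å at the transition state of the fluoro member. The remaining two members show C3-C5 at 1.92 Å at the transition state of the 4-bromophenyl member and C3-C5 at 1.95 Å at the transition state of the pentafluorophenyl member.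

One quantity remains: the charge on the two atoms of the old carbonyl group, member by member. On oxygen, the ring-closing structures carry a charge of -0.48 e on O6 at the transition state of the 3,5-difluorophenyl member and a charge of -0.47 e on O6 at the transition state of the fluoro member. The other two carry a charge of -0.48 e on O6 at the transition state of the 4-bromophenyl member and a charge of -0.47 e on O6 at the transition state of the pentafluorophenyl member. On carbon, the calculation has a charge of 0.17 e on C5 at the transition state of the 3,5-difluorophenyl member and a charge of 0.16 e on C5 at the transition state of the fluoro member. The pair still open has a charge of 0.17 e on C5 at the transition state of the 4-bromophenyl member and a charge of 0.17 e on C5 at the transition state of the pentafluorophenyl member.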